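Take the step as drawn, and look at the groups on and next to the reacting atoms: `C1COC([C:6](C2OCCO2)=[CH:7][CH2:4][N:9]=[N+:1]=[N-:8])O1>>C1COC([C:6](C2OCCO2)([N:8]=[N+:1]=[N-:9])[CH:7]=[CH2:4])O1`. The step drawn here, read from left to right, is a [3,3]-sigmatropic shift of an allylic azide (Winstein rearrangement). What do you see at C6? It is an alkene carbon, doubly bonded to C7, and it carries two identical substituents. Each is a five-membered ring of two oxygens and three carbons, attached through the ring carbon that lies between the two oxygens. C6 therefore bears no hydrogen. What about C7? It holds one hydrogen and is joined by a single bond to C4, a methylene carbon. C4 carries the azide group through N9. Read along the nitrogens: N9 is doubly bonded to N1, and N1 to N8. N1 has the formal positive charge, and N8, the free end, has the formal negative charge. Six atoms take part: N8, N1, N9, C4, C7 and C6.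

Which bonds change? N9-C4 breaks and N8-C6 forms, so the azide group passes from one end of the three-carbon unit to the other. C4-C7 rises to a double bond, and C7-C6 drops to a single bond. And the nitrogens? N8-N1 and N1-N9 are drawn as double bonds on both sides of the arrow. What is new in the product? C6 is now a saturated carbon bearing N8, and C7 and C4 make up a vinyl group with C4 as its methylene end. N9 is the free end of the azide group and has the formal negative charge. The two five-membered rings are drawn the same on both sides, and no hydrogen changes its place.

Counted from the reactant at its lowest located minimum: electronic energies, gas phase, geometries from B3LYP-D3(BJ)/def2-SVP throughout. From B3LYP-D3(BJ)/def2-SVP to ωB97M-V/def2-TZVP this step's barrier goes from 24.6 kcal/mol to 26.8 kcal/mol: by +2.2 kcal/mol. Among the 54 steps of its class computed alike the median move is +2.5 kcal/mol; between +2.2 kcal/mol and +3.3 kcal/mol lie eight of ten: this step lies at the lower edge of that span. For a next step of this class computed alike: add the class's median to the barrier at B3LYP-D3(BJ)/def2-SVP and allow for 0.8 kcal/mol: in eight of ten or more of these steps the sum lay that near the barrier at ωB97M-V/def2-TZVP. For this step too the sum came within the allowance: 27.1 kcal/mol, 0.3 kcal/mol from its barrier at ωB97M-V/def2-TZVP; taken as it is, the barrier at B3LYP-D3(BJ)/def2-SVP misses that at ωB97M-V/def2-TZVP by 2.2 kcal/mol; this step is one of the 54 steps counted.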